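Start with the groups on the reacting atoms in `CC/[N:6]=[C:5](\C)[O:1][C:2](=O)c1c(F)c(F)c(F)c(F)c1F`. N6 carries an ethyl group and is double-bonded to C5. C5 carries a methyl group and O1. O1 is bonded to C2, a carbonyl carbon that carries a pentafluorophenyl ring. The right-hand side is `CC[N:6]([C:5](C)=[O:1])[C:2](=O)c1c(F)c(F)c(F)c(F)c1F`, where N6 carries the ethyl group, C5 and C2, and C5 and C2 are both carbonyl carbons. So N6-C2 forms and O1-C2 breaks, C5-O1 rises to a double bond, and C5-N6 drops to a single bond. The step drawn here, read from left to right, is a Mumm rearrangement.

What has to be known about the barrier of this step? First, the level that carries it. The saddle point and the minima on both sides were optimised at B3LYP-D3(BJ)/def2-SVP, and every other level here is a single point on those geometries. How high is the barrier at each level? How far apart are the values, and in which direction does each one lie? For all that comes next, unless the sentence names something else, read every energy as electronic energy at B3LYP-D3(BJ)/def2-SVP in the gas phase and every barrier as measured from the reactant at its lowest located minimum.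

Take the shifts before the barriers themselves, and begin by keeping the functional and taking another basis set: going from B3LYP-D3(BJ)/def2-SVP to B3LYP-D3(BJ)/def2-TZVP//B3LYP-D3(BJ)/def2-SVP, in electronic energy in the gas phase, moves the barrier, counted from the reactant at its lowest located minimum, by 0.4 kcal/mol: the two values count as about the same. Now keep the basis set and take another functional: going from B3LYP-D3(BJ)/def2-SVP to PBE0-D3(BJ)/def2-SVP//B3LYP-D3(BJ)/def2-SVP, in electronic energy in the gas phase, lowers the barrier, counted from the reactant at its lowest located minimum, by 1.7 kcal/mol. The next level differs in both functional and basis set: going from B3LYP-D3(BJ)/def2-SVP to M06-2X/6-31G(d)//B3LYP-D3(BJ)/def2-SVP, in electronic energy in the gas phase, raises the barrier, counted from the reactant at its lowest located minimum, by 2.4 kcal/mol. The same test goes to a further level: going from B3LYP-D3(BJ)/def2-SVP to ωB97X-D/6-311+G(d,p)//B3LYP-D3(BJ)/def2-SVP, in electronic energy in the gas phase, moves the barrier, counted from the reactant at its lowest located minimum, by 0.3 kcal/mol: the two values count as about the same. One level remains to be checked: going from B3LYP-D3(BJ)/def2-SVP to ωB97M-V/def2-TZVP//B3LYP-D3(BJ)/def2-SVP, in electronic energy in the gas phase, moves the barrier, counted from the reactant at its lowest located minimum, by 0.3 kcal/mol: the two values count as about the same.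

A shift still leaves open what each barrier actually is, so here are the values in the same order. The starting value is a 17.8 kcal/mol barrier above the reactant at its lowest located minimum, in electronic energy at B3LYP-D3(BJ)/def2-SVP in the gas phase. The first single point brings an 18.2 kcal/mol barrier above the reactant at its lowest located minimum, in electronic energy at B3LYP-D3(BJ)/def2-TZVP//B3LYP-D3(BJ)/def2-SVP in the gas phase. The second brings a 16.1 kcal/mol barrier above the reactant at its lowest located minimum, in electronic energy at PBE0-D3(BJ)/def2-SVP//B3LYP-D3(BJ)/def2-SVP in the gas phase. The third brings a 20.2 kcal/mol barrier above the reactant at its lowest located minimum, in electronic energy at M06-2X/6-31G(d)//B3LYP-D3(BJ)/def2-SVP in the gas phase. The fourth brings a 17.5 kcal/mol barrier above the reactant at its lowest located minimum, in electronic energy at ωB97X-D/6-311+G(d,p)//B3LYP-D3(BJ)/def2-SVP in the gas phase. The fifth brings an 18.1 kcal/mol barrier above the reactant at its lowest located minimum, in electronic energy at ωB97M-V/def2-TZVP//B3LYP-D3(BJ)/def2-SVP in the gas phase.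

What about the product end of the path? The sceptic asks the same question of it, level by level and in the same order. Again the calculation starts from its own geometry level, with a -20.8 kcal/mol reaction energy between the reactant and the product, each at its lowest located minimum, in electronic energy at B3LYP-D3(BJ)/def2-SVP in the gas phase. The first single point brings a -18.8 kcal/mol reaction energy between the reactant and the product, each at its lowest located minimum, in electronic energy at B3LYP-D3(BJ)/def2-TZVP//B3LYP-D3(BJ)/def2-SVP in the gas phase. The second brings a -21.6 kcal/mol reaction energy between the reactant and the product, each at its lowest located minimum, in electronic energy at PBE0-D3(BJ)/def2-SVP//B3LYP-D3(BJ)/def2-SVP in the gas phase. The third brings a -18.5 kcal/mol reaction energy between the reactant and the product, each at its lowest located minimum, in electronic energy at M06-2X/6-31G(d)//B3LYP-D3(BJ)/def2-SVP in the gas phase. The fourth brings a -21.3 kcal/mol reaction energy between the reactant and the product, each at its lowest located minimum, in electronic energy at ωB97X-D/6-311+G(d,p)//B3LYP-D3(BJ)/def2-SVP in the gas phase. The fifth brings a -18.6 kcal/mol reaction energy between the reactant and the product, each at its lowest located minimum, in electronic energy at ωB97M-V/def2-TZVP//B3LYP-D3(BJ)/def2-SVP in the gas phase.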